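`c1coc([C:4]2=[CH:5][CH:8]=[CH:3][C@H:7]2[SiH3:9])c1`

Reading the drawing: C7 is the saturated ring carbon, and it carries a silyl group, Si9 with its three hydrogens, plus one hydrogen of its own. C7 has two ring neighbours, and they differ. C4 carries a furan ring, attached through the furan carbon next to the oxygen. C3 carries one hydrogen and no other group.

The starting material is `[SiH3:9][C@@H:7]1[CH:3]=[CH:8][CH:5]=[C:4]1c1ccco1`, a cyclopentadiene with five carbons in its ring. Going round from C7, the ring atoms are C4, C5, C8 and C3, then back to C7. C5 and C8 each carry one hydrogen.

With labels on, the step is `c1coc([C:4]2=[CH:5][CH:8]=[CH:3][C@H:7]2[SiH3:9])c1>>c1coc([C:4]2=[CH:7][C@H:3]([SiH3:9])[CH:8]=[CH:5]2)c1`. Si9-C7 breaks and Si9-C3 forms, so the silyl group passes from C7 to the ring neighbour that has no furan ring on it. The double bonds of the ring change places in the same step. C7-C4 rises to a double bond. C8-C5 rises to a double bond. C3-C8 drops to a single bond. C5-C4 drops to a single bond.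

The product is `[SiH3:9][C@@H:3]1[CH:8]=[CH:5][C:4](c2ccco2)=[CH:7]1`, an isomer of the starting material with the same five-membered carbon ring. C3 is now the saturated ring carbon, holding the silyl group and its one hydrogen. C7 keeps its hydrogen and now stands as a doubly bonded ring carbon between C3 and C4. The furan ring stays on C4 and its own bonds stay as drawn. In the reactant, C4 is bonded directly to the carbon holding silicon. In the product, C7 lies between those two positions.

This reaction's class has a card, which rests on 43 reactions of our own computing; each is, as drawn, a [1,5]-sigmatropic shift of a silyl group around a cyclopentadiene ring, and has a path that joins its two ends; all of them are computed here along the path that moves the silyl group from the saturated ring carbon to the neighbouring ring carbon on the side away from the ring's other group, and start from a 5-(dimethylsilyl)cyclopentadiene with a group at position 1, a 5-silylcyclopentadiene with a group at position 1 or a 5-(trimethylsilyl)cyclopentadiene with a group at position 1. At ωB97M-V/def2-TZVP//B3LYP-D3(BJ)/def2-SVP in the gas phase, all energies are electronic; a barrier counts from the minimum at the reactant end of the path. On the card the middle eight tenths of the barriers run from 12.3 kcal/mol to 14.3 kcal/mol, around a median of 12.8 kcal/mol. The card's test on itself: each member is left out in turn and given the median of the others; the mean absolute error is 0.7 kcal/mol, and 91% of the estimates lie within two kcal/mol. The card's estimate for this reaction, made without it, comes to 12.8 kcal/mol. Computed for this reaction itself, the barrier is 12.9 kcal/mol. That lies inside the span of the card's middle eight tenths. The estimate came out 0.1 kcal/mol too low, a miss smaller than the card's mean error of 0.7 kcal/mol. At the saddle point, Si9-C3 measures 2.14 Å to 2.20 Å in eight of ten of the card's reactions, 2.15 Å by the card's estimate and 2.14 Å in the calculation; Si9-C7 measures 2.14 Å to 2.19 Å in eight of ten of the card's reactions, 2.16 Å by the card's estimate and 2.15 Å in the calculation. The saddle point is central, judged by how far the bond changes have come.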